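`CC(C)[C:5]1=[C:6](C(F)(F)F)[CH2:8][N:2]=[N:4][CH2:1]1>>CC(C)[C:5]([C:6](C(F)(F)F)=[CH2:8])=[CH2:1].[N:2]#[N:4]`

`C[Si](C)(C)C[C:5]1=[C:6](C(F)(F)F)[CH2:8][N:2]=[N:4][CH2:1]1>>C[Si](C)(C)C[C:5]([C:6](C(F)(F)F)=[CH2:8])=[CH2:1].[N:2]#[N:4]`

The two reactions drawn here belong to one class: read from left to right, each is a retro-Diels-Alder loss of dinitrogen from a 3,6-dihydropyridazine to a diene.

The one change between the two structures is the group on C5: the isopropyl member carries an isopropyl group there, and the (trimethylsilyl)methyl member carries a (trimethylsilyl)methyl group, attached through its methylene carbon, with the silicon on that methylene carbon. Each reactant is a six-membered ring of four carbons and two nitrogens. Going round the ring, C1 and C8 are methylene carbons, bonded to N4 and N2 respectively; N2 and N4 are joined by a double bond, and so are C5 and C6. C6 carries a trifluoromethyl group in both members. In both reactions two bonds break, C8-N2 and C1-N4, and the two nitrogens leave the ring as one molecule. No bond forms between atoms that were apart. The bonds already in place change instead: C8-C6 rises to a double bond, C5-C1 rises to a double bond, C6-C5 drops to a single bond, and N4-N2 rises to a triple bond. The changed group sits on C5, an atom that keeps all its neighbours; C5 is bonded directly to C1, one of the two carbons whose bond to nitrogen breaks. The products are dinitrogen and an open-chain diene, with the trifluoromethyl group on C6, the changed group on C5, and methylene ends at C8 and C1.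

A barrier means, for both members, the height above the reactant at its lowest located minimum; the barriers are given in electronic energy, in the gas phase; one set of geometries, from B3LYP-D3(BJ)/def2-SVP, serves both levels; no lower barrier is named where the two lie within 1.0 kcal/mol.

The isopropyl member comes to a barrier of 12.3 kcal/mol at M06-2X/def2-TZVP, the (trimethylsilyl)methyl member to one of 14.7 kcal/mol; between the two lies a gap of 2.4 kcal/mol, the isopropyl member being the lower.

At ωB97M-V/def2-TZVP the barrier is 13.6 kcal/mol for the isopropyl member and 15.7 kcal/mol for the (trimethylsilyl)methyl member: the isopropyl member has the lower barrier, by 2.1 kcal/mol.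

With the change of level the isopropyl member's barrier moves by +1.3 kcal/mol and the (trimethylsilyl)methyl member's by +1.0 kcal/mol; the gap between the two, counted as the (trimethylsilyl)methyl member's barrier less the isopropyl member's, changes from +2.4 kcal/mol to +2.1 kcal/mol, by 0.3 kcal/mol.

With 315 pairs of 253 reactions of this class counted, the same change of level moves a barrier by 1.1 kcal/mol in the median and a pair's gap by 0.2 kcal/mol, sizes without sign; eight of ten gaps move by 0.3 kcal/mol or less; among the 146 pairs with a called gap at M06-2X/def2-TZVP the order is the same at ωB97M-V/def2-TZVP for 133, the other way round for none and too close to call for 13; the count takes in this pair too.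

As for a further pair of this class, take the gap at M06-2X/def2-TZVP as the estimate of the gap at ωB97M-V/def2-TZVP, usually to within 0.3 kcal/mol; a barrier by itself moves by 1.1 kcal/mol in the median, at least twice as far as a gap (0.2 kcal/mol); these numbers leave aside how near either level comes to the truth.

For this pair the gap's move is 0.3 kcal/mol: within the 0.3 kcal/mol that covers eight cases of ten; and the order stands: the lower barrier is the isopropyl member's at M06-2X/def2-TZVP and at ωB97M-V/def2-TZVP.

How often such an estimate holds was counted on some computed cases of the class; for further cases it may hold less often.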